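Bonds to make and break, read off `CC(C)(C)[C@@H:7]1[CH:4]=[C:3](C)[O:9]1>>CC(C)(C)/[CH:7]=[CH:4]/[C:3](C)=[O:9]`: O9-C7 is the one that breaks, and no new pair of atoms gets joined.

As drawn, from left to right, this step is a four-electron ring opening of a 2H-oxete.

The reactant is a four-membered ring of O9, C3, C4 and C7, with a double bond between C3 and C4. O9 is the ring oxygen, bonded to C3 and C7. C3 carries a methyl group, and C4 carries one hydrogen. C7 is the saturated ring carbon and a stereocentre, carrying one hydrogen and a tert-butyl group. With O9-C7 broken, the ring is open. O9-C3 rises to a double bond, C4-C7 rises to a double bond, and C3-C4 drops to a single bond. The product is an open-chain enone: C3 is now a ketone carbon, and the new double bond at C7 is drawn trans.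

In this class one molecule passes through the saddle point; its barriers here are measured from the reactant at its lowest located minimum, at B3LYP-D3(BJ)/def2-SVP, gas phase, on that level's own geometries and harmonic frequencies. Zero-point energy is what a molecule's vibrations keep at absolute zero; a barrier takes in its change from starting point to saddle point. This step's barrier goes from 24.4 kcal/mol in electronic energy to 22.6 kcal/mol with zero-point energy: by -1.8 kcal/mol. -1.8 kcal/mol is the median correction over 251 of the class's steps, and -2.0 kcal/mol to -1.3 kcal/mol holds four in five of them; the step told here lies inside that range. The rule to carry over: electronic barrier less 1.8 kcal/mol gives the barrier with zero-point energy, within 0.5 kcal/mol for at least four in five counted steps. Checked on this step itself: 22.6 kcal/mol from the rule, 22.6 kcal/mol from the calculation, a distance of 0.0 kcal/mol, inside the margin.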